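Here is the step on the board, as drawn: `O(CCCOc1cc(N(C)C)cc(O)c1)c1cc([c:7]c(OC[CH:1]=[CH2:6])c1)N(C)C>>C(CCOc1cc([c:7]2c(c1)OC[C@@H:1]2[CH2:6])N(C)C)Oc1cc(cc(O)c1)N(C)C`. Let us begin with what surrounds the reacting atoms. C7 is an aryl ring carbon with the radical on it and no hydrogen. One neighbour of C7 in the ring bears the allyloxy oxygen, and the other neighbour bears a dimethylamino group. C1 is the inner carbon of the allyl double bond, joined to the methylene next to that oxygen, and C6 is the terminal methylene of the same double bond. Through the other ring oxygen, a chain of three methylene groups runs to a second aryl ring, which carries a hydroxy group and a further dimethylamino group. None of those atoms is a reacting atom.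

In kind, the step is an attack of an aryl radical on an allyl group that makes a five-membered ring.

We mark the changes on the drawing. C1-C7 forms, and C6-C1 becomes single. The product as drawn has the radical on C6, outside the new ring. Now our questions. How close are C1 and C7 in the transition structure? How much has C6-C1 stretched in that picture? The computation returns C1-C7 of length 2.30 Å in the transition state and a C6-C1 distance of 1.35 Å at the saddle point. Beside these we put a C6-C1 distance of 1.32 Å at the path's reactant end. On the other side of the step we read a C6-C1 distance of 1.48 Å at the path's end and a C1-C7 distance of 1.52 Å at the product end of the path.

That brings us to the energies. The measure is gas-phase free energy (298 K and 1 atm, low modes after Grimme), from the minimum on the reactant side. The neural network potential OrbMol v2 gave both energies and geometries. How high is the climb to this transition state? For the ring closure we have a barrier that comes to 4.4 kcal/mol. And where does the step finish? The closure comes out with a reaction energy that comes to -31.3 kcal/mol between the minima at either end. The path was traced from a single starting conformer. The potential was trained to match ωB97M-V in def2-TZVPD.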